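`[Br-:7].Cc1ccc([CH2:8][Br:9])cc1`

On seeing the structures, the forecaster thought of a backside displacement at the benzylic methylene carbon. It reasoned that the incoming bromide would approach C8 opposite the bromine that leaves. The forecaster pictured the two bromines at the axial positions of a five-coordinate carbon, and it pictured the tolyl ring and the two hydrogens around the middle.

The forecaster argued that the nucleophile and the leaving group are the same element, so the exchange should be thermoneutral. From that it inferred that the two partial bonds should be equally long and that the transition state should be central.

For the barrier, the forecaster reasoned that the ring would spread out the charge building up at C8 and that the para methyl group would help slightly as a weak donor. It thought that a primary carbon should leave the backside open to attack. The forecaster assumed that the polar medium would stabilise the compact bromide ion better than the diffuse charge of the transition state, so the barrier from the complex was expected to exceed its gas-phase value.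

For the lengths, the forecaster reasoned that each axial bond should be stretched beyond a normal carbon-bromine single bond, and it thought that the benzylic carbon would allow some further stretching. Both distances were expected to be equal.

Now the calculation. Names for my own bookkeeping: partner A is `[Br-]`, which bears Br7, and partner B is `Cc1ccc(CBr)cc1`, which bears C8 and Br9. The whole labelled reaction is `[Br-:7].Cc1ccc([CH2:8][Br:9])cc1>>Cc1ccc([CH2:8][Br:7])cc1.[Br-:9]`. Br7-C8 forms and C8-Br9 breaks, and nothing else in the drawing changes.

Geometry comes before energy. The starting molecule has a C8-Br9 distance of 2.03 Å at the reactant end of the path. At the saddle point the optimised structure has a Br7-C8 distance of 2.76 Å at the transition state. On that forming bond, the forecast of 2.45 Å for Br7-C8 was 0.31 Å too short. The bond to the departing bromine shows a C8-Br9 distance of 2.75 Å. The forecast of 2.45 Å for C8-Br9 was 0.30 Å too short. Worth noting for later is an angle Br7-C8-Br9 of 156° at the transition state.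

Next question: how far have the two bonds come at that point? A convention to fix beforehand: charges are IAO charges and bond orders are Wiberg bond orders in the IAO basis, at B3LYP-D3(BJ)/ma-def2-SVP (with p functions on hydrogen). The bond orders are Br7-C8 with a bond order of 0.29 at the transition state and C8-Br9 with a bond order of 0.29. Counted as progress, the two forming and breaking bonds have made 50% of their change in bond order on average. As for where the saddle point sits on the path, the blind forecast that the transition state would be central holds: the transition state is central.

Finally the height of the climb. Convention for the energies: what follows is electronic energy at ωB97M-V/def2-TZVP on geometries from B3LYP-D3(BJ)/ma-def2-SVP (with p functions on hydrogen) in a conductor-like polarizable continuum model of acetonitrile wherever nothing else is named, with each barrier counted from the complex of the two partners; the geometries were optimised in that medium too. The two ends of the path are separated by a reaction energy of 0.0 kcal/mol in electronic energy between the minima at the two ends of the path at ωB97M-V/def2-TZVP//B3LYP-D3(BJ)/ma-def2-SVP (with p functions on hydrogen) in a conductor-like polarizable continuum model of acetonitrile. The functional matters for this number, and the one I keep stands at the end of the series: on the geometries optimised at B3LYP-D3(BJ)/ma-def2-SVP (with p functions on hydrogen), the saddle point's and those of the minima on both sides, the barrier in electronic energy above the complex of the two partners in a conductor-like polarizable continuum model of acetonitrile comes to 9.7 kcal/mol at B3LYP-D3(BJ)/ma-def2-SVP (with p functions on hydrogen), 9.7 kcal/mol at B3LYP-D3(BJ)/def2-TZVP, 14.2 kcal/mol at PBE0-D3(BJ)/def2-TZVP, 17.1 kcal/mol at ωB97X-D/def2-TZVP and 16.8 kcal/mol at ωB97M-V/def2-TZVP. Against that value, the blind forecast of 17.0 kcal/mol for the barrier in electronic energy above the complex of the two partners at ωB97M-V/def2-TZVP//B3LYP-D3(BJ)/ma-def2-SVP (with p functions on hydrogen) in a conductor-like polarizable continuum model of acetonitrile was 0.2 kcal/mol too high, which counts as a hit.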